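How high is the barrier of the step `C[O:6][CH2:9]C.C[C:4](C(O)O)=[CH2:5]>>C[O:6][C:4](C)(C(O)O)[CH2:5][CH2:9]C`, and what margin belongs to a further step of its kind?

C5-C9 and C4-O6 have to be made, C9-O6 has to be broken, and C4-C5 drops to a single bond. The bonds that change in this step: a carbon-carbon bond forms, a carbon-oxygen bond forms, a carbon-oxygen bond breaks and a carbon-carbon double bond becomes a single bond; the members of its class, steps that start from two molecules, drawn from a public data set and recomputed here, share this pattern. Membership goes by the changing bonds and by which of them share an atom, not by what else the molecules bear; the largest member has 10 non-hydrogen atoms.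

One molecule, `C[CH2:9][O:6]C`, is ethyl methyl ether, an open chain with O6 as its one oxygen atom. O6 carries a methyl group on one side and the ethyl group on the other, bonded through the methylene carbon C9. C9 bears two hydrogens and a methyl group in addition to O6. The other molecule, `[CH2:5]=[C:4](C)C(O)O`, is an open-chain alkene with the terminal double bond C4-C5. C5 is the methylene end and bears two hydrogens. C4 is the substituted end: it bears no hydrogen, and it carries a methyl group and a carbon that holds two hydroxyl groups and one hydrogen. Neither molecule carries a formal charge. C4-O6 forms at the substituted end of the alkene, and C5-C9 forms at its methylene end. At the saddle point, C4, C5, C9 and O6 form a ring of four atoms. In the product, `C[CH2:9][CH2:5][C:4](C)([O:6]C)C(O)O`, C4 has four non-hydrogen neighbours: the methoxy group through O6, the methyl group, the carbon with the two hydroxyl groups, and C5. C5 and C9 are now the two methylene groups of a propyl chain on C4.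

In this class two molecules meet at the saddle point; level, geometries and harmonic frequencies: B3LYP-D3(BJ)/def2-SVP; ideal gases, 298.15 K, 1 atm each; barriers count from the separated molecules. A free energy of activation holds more than the electronic barrier: the changes in zero-point energy and thermal enthalpy, and the entropy change times minus the temperature. This step's barrier goes from 70.7 kcal/mol in electronic energy to 81.2 kcal/mol in free energy: by +10.5 kcal/mol. Two molecules become one unit at the saddle point, so free motion turns into vibration: the entropy term alone comes to +12.4 kcal/mol. The class is counted over 170 steps: their median correction is +12.6 kcal/mol, and four in five of them fall between +9.8 kcal/mol and +14.2 kcal/mol; the step told here lies inside that range. A margin of 2.8 kcal/mol around the electronic barrier plus 12.6 kcal/mol took in at least four in five of these steps: keep it for a further step. Here: 70.7 kcal/mol plus 12.6 kcal/mol makes 83.3 kcal/mol, against 81.2 kcal/mol computed: 2.1 kcal/mol apart, inside the margin. With the geometries unchanged, a better level, ωB97M-V/def2-TZVP, gives this step an electronic barrier of 82.8 kcal/mol.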